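`O=c1o[cH:1][cH:2][c:4](C(F)(F)F)[cH:9]1.C[C:6]#[C:8]C>>C[C:6]1=[C:8](C)[C@@H:1]2OC(=O)[C@H:9]1[C:4](C(F)(F)F)=[CH:2]2`

`C[c:4]1[cH:2][cH:1]oc(=O)[cH:9]1.C[C:6]#[C:8]C>>C[C:4]1=[CH:2][C@@H:1]2OC(=O)[C@H:9]1[C:6](C)=[C:8]2C`

Read from left to right, both reactions drawn here are of one class: each is a Diels-Alder reaction of a 2-pyrone with an alkyne.

Single change between the two drawings: the group on C4, a trifluoromethyl group in the trifluoromethyl member, a methyl group in the methyl member. The pyrone is a six-membered unsaturated lactone ring. Walking round it from the ring oxygen: C1, C2, C4, C9, then the carbonyl carbon, and back to the oxygen. C1, C2 and C9 carry a hydrogen each. Read as a diene, the four carbons run C1, C2, C4, C9, with C1 and C9 as its ends. The partner in both members is the same alkyne: triple bond C6-C8, with one methyl group on each of its carbons. Two bonds form, C9-C6 and C1-C8. Nothing breaks: every link between atoms in the reactants is still there in the product. In the drawing, C9-C4 and C2-C1 each drop to a single bond, C4-C2 rises to a double bond, and C6-C8 goes from triple to double. The changed group sits next to a reacting atom: C4 takes part in neither new bond, and it is bonded directly to C9, one end of C9-C6. Each product is a bridged bicyclic lactone, with C1 and C9 as bridgeheads joined by three two-atom bridges: the ring oxygen and the carbonyl carbon, C2 and C4, C8 and C6. The group stays on C4, now a carbon of the double bond C4-C2.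

Which barrier is the lower is said only for gaps over 1.0 kcal/mol; one set of geometries, from B3LYP-D3(BJ)/def2-SVP, serves both kinds of energy, and the harmonic frequencies come from there too; both members' barriers are counted from the separated molecules; the numbers compared are barriers at B3LYP-D3(BJ)/def2-SVP in the gas phase; the free energies are for 298.15 K, each molecule taken as an ideal gas at 1 atm; at the saddle point the two molecules move as one: of two molecules' translation and rotation only one molecule's is left, and the free energy counts that loss where the electronic energy does not. The trifluoromethyl member comes to a barrier of 18.6 kcal/mol in electronic energy, the methyl member to one of 22.2 kcal/mol; the trifluoromethyl member's is the lower by 3.6 kcal/mol. In free energy the calculation gives 32.9 kcal/mol for the trifluoromethyl member and 35.9 kcal/mol for the methyl member; between the two lies a gap of 3.0 kcal/mol, the trifluoromethyl member being the lower. Going from electronic energy to free energy, the barrier of the trifluoromethyl member moves by +14.3 kcal/mol, that of the methyl member by +13.7 kcal/mol: the gap (the methyl member's barrier less the trifluoromethyl member's) goes from +3.6 kcal/mol to +3.0 kcal/mol and so moves by 0.6 kcal/mol. Among 533 counted pairs that 315 reactions of the class form, barriers move by 13.3 kcal/mol in the median, gaps by 0.6 kcal/mol, each taken without its sign; in eight of ten pairs the gap moves by 1.9 kcal/mol at most; counted over the 344 pairs whose gap is called in electronic energy: the same order in free energy in 265, the other order in 4, too close to call in 75; this pair is one of those counted. For a further pair of this class, the gap in free energy is estimated as the gap in electronic energy, plus or minus 1.9 kcal/mol in eight cases of ten; a single barrier is another matter: its median move, 13.3 kcal/mol, is at least twice the gap's, 0.6 kcal/mol; these numbers leave aside how near the harmonic treatment comes to the truth. The gap of this pair moves by 0.6 kcal/mol, which lies within the 1.9 kcal/mol of eight in ten; and the order stands: the lower barrier is the trifluoromethyl member's in electronic energy and in free energy.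

How often such an estimate holds was counted on some computed cases of the class; for further cases it may hold less often.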